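Start with what sits around the azide. In the phenyl case, `c1ccc(-c2cn[c:7]([N:8]=[N+:4]=[N-:1])[n:9]c2)cc1`, the azide chain hangs on C7 through N8, and the ring nitrogen N9 stands right beside C7. N4 is the middle of the chain and N1 is its free end. Every member has this same arrangement. The step is a ring closure inside one molecule, `c1ccc(-c2cn[c:7]([N:8]=[N+:4]=[N-:1])[n:9]c2)cc1>>c1ccc(-c2cn[c:7]3[n:8][n:4][n:1][n:9]3c2)cc1`, and N9-N1 is the new bond. No bond is drawn as breaking. The product, `c1ccc(-c2cnc3nnnn3c2)cc1`, has a new five-membered ring of four nitrogens and one carbon, fused onto the old six-membered ring.

What differs is one group, on the ring carbon straight across from C7. That carbon lies three ring bonds from C7 and two from N9, and it is not one of the reacting atoms. As drawn, the twelve members fall into four sets. Five carry a second ring joined through a carbon-carbon bond: phenyl, 3-chlorophenyl, 4-acetylphenyl, 2-furyl and oxazol-2-yl. Three put a carbonyl carbon directly on the ring: formyl, propanoyl and trifluoroacetyl, the last drawn as `[N-]=[N+]=Nc1ncc(C(=O)C(F)(F)F)cn1`. Two carry one carbon bearing fluorines: difluoromethyl and trifluoromethyl. Two reach the ring through another atom, oxygen in acetoxy, `CC(=O)Oc1cnc(N=[N+]=[N-])nc1`, and nitrogen in acetyl(methyl)amino, and both of these hold an acetyl group on that atom.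

A chemist planning this closure has plain questions. How high is the climb, and does a group out on that far carbon move it? If it moves, what moves alongside it?

Energies are given in electronic energy at ωB97M-V/def2-TZVP//B3LYP-D3(BJ)/def2-SVP in the gas phase, unless something else is named, and a barrier is counted from the reactant at its lowest located minimum. Set a plain ring beside a carbonyl group, and the barrier in electronic energy above the reactant at its lowest located minimum at ωB97M-V/def2-TZVP//B3LYP-D3(BJ)/def2-SVP in the gas phase for the propanoyl member, 25.1 kcal/mol, is higher than that for the phenyl member, 24.0 kcal/mol. Going across two of the sets, the barrier in electronic energy above the reactant at its lowest located minimum at ωB97M-V/def2-TZVP//B3LYP-D3(BJ)/def2-SVP in the gas phase for the oxazol-2-yl member, 24.2 kcal/mol, and that for the trifluoromethyl member, 24.4 kcal/mol, are about the same. The fluorinated carbonyl group can go beside a five-membered ring too: the barrier in electronic energy above the reactant at its lowest located minimum at ωB97M-V/def2-TZVP//B3LYP-D3(BJ)/def2-SVP in the gas phase for the trifluoroacetyl member, 24.5 kcal/mol, and that for the 2-furyl member, 23.9 kcal/mol, are about the same. Two members that both carry an acetyl group make the next pair, and the barrier in electronic energy above the reactant at its lowest located minimum at ωB97M-V/def2-TZVP//B3LYP-D3(BJ)/def2-SVP in the gas phase for the 4-acetylphenyl member, 24.1 kcal/mol, and that for the acetyl(methyl)amino member, 24.1 kcal/mol, are about the same. Formyl and difluoromethyl each have a hydrogen on the carbon joined to the ring, and the barrier in electronic energy above the reactant at its lowest located minimum at ωB97M-V/def2-TZVP//B3LYP-D3(BJ)/def2-SVP in the gas phase for the formyl member, 24.3 kcal/mol, and that for the difluoromethyl member, 24.3 kcal/mol, are about the same. That leaves the chlorine-bearing ring and the oxygen-linked group, where the barrier in electronic energy above the reactant at its lowest located minimum at ωB97M-V/def2-TZVP//B3LYP-D3(BJ)/def2-SVP in the gas phase for the 3-chlorophenyl member, 24.2 kcal/mol, and that for the acetoxy member, 23.9 kcal/mol, are about the same. All twelve members together span a range of 1.2 kcal/mol between the lowest and the highest value of the barrier in electronic energy above the reactant at its lowest located minimum at ωB97M-V/def2-TZVP//B3LYP-D3(BJ)/def2-SVP in the gas phase in the series.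

What about the energy of the ring closure itself, product against azide? One carbonyl case comes with a reaction energy for the trifluoroacetyl member of 3.3 kcal/mol in electronic energy between the separate, relaxed molecules of the two sides at ωB97M-V/def2-TZVP//B3LYP-D3(BJ)/def2-SVP in the gas phase. Another carbonyl case comes with a reaction energy for the propanoyl member of 1.7 kcal/mol in electronic energy between the separate, relaxed molecules of the two sides at ωB97M-V/def2-TZVP//B3LYP-D3(BJ)/def2-SVP in the gas phase. The plain ring has a reaction energy for the phenyl member of 0.7 kcal/mol in electronic energy between the separate, relaxed molecules of the two sides at ωB97M-V/def2-TZVP//B3LYP-D3(BJ)/def2-SVP in the gas phase. The oxygen-linked group has a reaction energy for the acetoxy member of 0.4 kcal/mol in electronic energy between the separate, relaxed molecules of the two sides at ωB97M-V/def2-TZVP//B3LYP-D3(BJ)/def2-SVP in the gas phase.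

Next, the new bond at the top of the climb. The bond orders are of Wiberg's kind, in the IAO basis and the charges are IAO charges, at B3LYP-D3(BJ)/def2-SVP. How far apart are N9 and N1 there, and what charge does the free end of the chain carry? The plain ring shows an N9-N1 distance of 1.94 Å at the transition state of the phenyl member and a charge of -0.06 e on N1. The formyl group shows an N9-N1 distance of 1.93 Å at the transition state of the formyl member and a charge of -0.04 e on N1. The trifluoroacetyl group shows an N9-N1 distance of 1.93 Å at the transition state of the trifluoroacetyl member and a charge of -0.03 e on N1.

Where along the path does the transition state stand? The transition state of the phenyl member is early. The transition state of the propanoyl member is early. The transition state of the trifluoroacetyl member is central.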